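Let us begin with what the forecaster can see and what it cannot. It sees the two drawn structures, the reactant `C#CC[C@@H:4]([C:1]#[CH:2])[OH:6]` and the product `C#CC[CH:4]=[C:1]=[CH:2][OH:6]`, and the list of bonds that change. It sees no geometry, no energy and no number from any calculation.

We can read the drawing ourselves. The hydroxyl oxygen O6 sits on C4, the saturated carbon that also carries an ethynyl group made of C1 and C2. In the product the oxygen stands on C2. O6-C4 breaks and O6-C2 forms. C1-C2 drops to a double bond, and C4-C1 rises to a double bond. The bond from O6 to its hydrogen stays as it is, and the propargyl arm on C4 is drawn the same on both sides. The reacting atoms O6, C4, C1 and C2 make a ring of four atoms at the transition state.

Now the forecast. The forecaster pictured the oxygen bridging C4 and C2 in one move, with C1 between them. It reasoned that a forced shift of a heavy group through so small a ring should be orbitally disfavoured and should therefore cost a great deal of energy. The forecaster argued that the hydroxyl group would be a poor migrating group, since it would have no low-lying orbital to take up extra density in the bridge. In the forecaster's view the lone pairs on oxygen would give only weak support to positive charge developing at C4 and C2. The propargyl arm was expected to act as a spectator. For the geometry, the forecaster thought that both partial carbon-oxygen bonds would be stretched well beyond ordinary single bonds, and it guessed the one to C4 to be the longer of the two. As for the position of the saddle point along the path, the forecaster judged that it would be central.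

We turn to the optimised saddle point, bond by bond. For the new bond we find O6-C2 at 1.68 Å at the transition state, against O6-C2 at 1.37 Å at the product end of the path. On that distance, the blind forecast of 1.92 Å for O6-C2 at the transition state was 0.24 Å too long. The bond that is being given up appears as O6-C4 at 1.73 Å, and it starts as O6-C4 at 1.41 Å at the reactant end of the path. The blind forecast of 2.00 Å for O6-C4 at the transition state was 0.27 Å too long.

How far along is the exchange at this point? A word on definitions before we look: bond orders are Wiberg bond orders in the IAO basis and charges are IAO charges, at B3LYP-D3(BJ)/def2-SVP. In the calculation, O6-C2 has made 58% of its change in bond order at the transition state, and O6-C4 has made 38% of its change in bond order. Over the pair, the two forming and breaking bonds have made 48% of their change in bond order on average. Where the saddle point lies on the path is the next question: the blind forecast that the transition state would be central holds: the transition state is central.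

What remains on the board is the height of the climb. Our convention for energies: what follows is electronic energy at ωB97M-V/def2-TZVP on geometries from B3LYP-D3(BJ)/def2-SVP in the gas phase wherever nothing else is named, with each barrier counted from the minimum at the reactant end of the path. The computed path shows a barrier in electronic energy above the minimum at the reactant end of the path at ωB97M-V/def2-TZVP//B3LYP-D3(BJ)/def2-SVP in the gas phase that comes to 66.8 kcal/mol. Set beside this value, the blind forecast of 62.0 kcal/mol for the barrier in electronic energy above the minimum at the reactant end of the path at ωB97M-V/def2-TZVP//B3LYP-D3(BJ)/def2-SVP in the gas phase was 4.8 kcal/mol too low.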